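A: The step as drawn is `O=C(/C=C(O)/C=C/c1ccc(O)cc1F)/[CH:3]=[CH:7]/c1ccc(O)cc1F.o1[cH:6][cH:2][cH:8][cH:5]1>>O=C(/C=C(O)/C=C/c1ccc(O)cc1F)[C@H:3]1[C@H:7](c2ccc(O)cc2F)[C@@H:6]2O[C@H:5]1[CH:8]=[CH:2]2`. In the substrate, C3 carries the ketone carbonyl group, and C7 carries a phenyl ring with a para hydroxyl group and an ortho fluorine. In the furan, C6 and C5 are the ring carbons next to the oxygen, and C2 and C8 lie between them.

B: Which bonds have to change?

A: C7-C6 and C3-C5 form, and in the product the oxygen bridges C6 and C5. C3-C7 becomes a single bond, as do C6-C2 and C8-C5, while C2-C8 turns into a double bond.

A: Read left to right, the step is a Diels-Alder reaction.

B: What would one expect for the barrier?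

A: One would expect the furan to give up part of its aromatic stabilisation. The forecaster reasoned that the conjugated enol-ketone system would weaken the electron demand of the carbonyl group. It thought the ring on C7 would push electron density into the double bond. The forecaster expected both effects to raise the barrier. Weak attraction between the two molecules should offset some of this.

B: And the two new bonds?

A: The forecaster reasoned that the carbonyl group would polarise the alkene and make C7 the electrophilic end. The forecaster expected C7-C6 to be the shorter of the two forming bonds. The aryl group on C7 should reduce the imbalance.

B: What does the transition state look like?

A: The computed structure has lengths of 2.02 Å for C7-C6 and 2.19 Å for C3-C5 at the saddle point. Against these, the computation finds a C7-C6 separation of 1.57 Å at the path's end and a C3-C5 distance of 1.57 Å at the product end of the path.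

B: And the forecast of those lengths?

A: The blind guess of 2.12 Å for C7-C6 at the saddle lay 0.10 Å too long. The guess of 2.38 Å for C3-C5 lay 0.19 Å too long.

B: What about the bonding at that saddle point?

A: GFN2-xTB gave both the charges and the Wiberg bond orders. The new bonds come with a bond order of 0.42 for C7-C6 at the transition state and a bond order of 0.32 for C3-C5. The alkene bond has a bond order of 1.36 for C3-C7. In the furan ring stand a bond order of 1.28 for C6-C2, a bond order of 1.56 for C2-C8 and a bond order of 1.31 for C8-C5.

B: Which partner gives up charge?

A: The furan has given up electron density at the saddle point, and the substrate has taken up electron density at the transition state.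

B: How large is the barrier?

A: The source of both geometries and energies is OrbMol v2, a neural network potential. The potential approximates ωB97M-V/def2-TZVPD. Energies and geometries both carry a correction from a small network taught on like steps at the potential's target DFT level. Counting starts at the separated molecules, with gas-phase electronic energy. The computation yields a 20.4 kcal/mol barrier. The blind forecast of 19.0 kcal/mol for the barrier turned out 1.4 kcal/mol too low. The path was traced from one starting conformer.

B: And where does the step end?

A: The step closes with a -7.1 kcal/mol reaction energy, between the isolated, relaxed molecules of the two sides. The carbonyl group on the alkene lies under the diene (endo), and the other approach is not told here.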